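`CC[C:5]#[N+:3][CH2-:2].CO[C:1]#[CH:4]`

Two bonds have to be made here, C5-C1 and C2-C4, and the drawing marks none for breaking: `CC[C:5]#[N+:3][CH2-:2].CO[C:1]#[CH:4]>>CC[C:5]1=[N:3][CH2:2][CH:4]=[C:1]1OC`. C5 carries the ethyl group and is triply bonded to N3. C1 carries the methoxy group and is triply bonded to C4, which stands at the end of the alkyne and bears one hydrogen. C2 is the methylene end of the ylide, with a formal negative charge beside the formal positive charge on N3. The right side of the drawing shows neither charge. Two ends of the ylide meet two ends of the alkyne: C5 and C2 on one side, C1 and C4 on the other.

On the right, C1-C4 is drawn as a double bond, where the left shows a triple bond, and N3 is doubly bonded to C5. C2-N3 is drawn single on both sides. C2 is a plain methylene group between N3 and C4. The methoxy group stands on C1 and the ethyl group on C5, as they do on the left, and no hydrogen changes its carbon. All atoms of the two molecules on the left reappear in the one molecule on the right. The product holds a five-membered ring. Going round it from C5, the atoms are N3, C2, C4 and C1, and then C5 again.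

As drawn, from left to right, this step is a 1,3-dipolar cycloaddition of a nitrile ylide to an alkyne.

Heights and distances come from the calculation. Unless the sentence names something else, read every energy as electronic energy at B3LYP-D3(BJ)/def2-SVP in the gas phase and every barrier as measured from the complex of the two partners. By bond order is meant the Wiberg bond order in the IAO basis, by charge the IAO charge.

How far apart do C5 and C1 stand on the climb, and how far apart C2 and C4? Once 25% of the stretch of the path in which the bonds change lies behind, the electronic energy at B3LYP-D3(BJ)/def2-SVP in the gas phase has come to 10.6 kcal/mol above the complex of the two partners; C5-C1 measures 2.32 Å (bond order 0.19), C2-C4 measures 2.88 Å (0.13).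

Where does the transition state lie? 27% of the stretch of the path in which the bonds change lies before the transition state.

How high is that saddle point above the two partners in their complex? The calculation finds a 10.7 kcal/mol barrier at B3LYP-D3(BJ)/def2-SVP in the gas phase, in electronic energy, above the complex of the two partners. Beside it stands an 11.3 kcal/mol barrier at ωB97M-V/def2-TZVP//B3LYP-D3(BJ)/def2-SVP in the gas phase, in electronic energy, above the complex of the two partners.

Does the transition state count as early or as late by its bond orders? At the transition state the two forming bonds stand, on average, at 17% of their change in bond order; under 40% counts as early and over 60% as late, so it is early; the per cent of the stretch measures something else, the place on the way. Along the path the bonds change in one stage.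

And where do C5-C1 and C2-C4 stand past the transition state? Once 50% of the stretch of the path in which the bonds change lies behind, the electronic energy at B3LYP-D3(BJ)/def2-SVP in the gas phase has come to 1.2 kcal/mol above the complex of the two partners; C5-C1 measures 1.99 Å (bond order 0.56), C2-C4 measures 2.53 Å (0.46). The point at 50% of that stretch is not the path's end: its energy stands 98.2 kcal/mol above the minimum at the product end of the path. The step as a whole comes with a reaction energy of -97.0 kcal/mol at B3LYP-D3(BJ)/def2-SVP in the gas phase, in electronic energy, between the minima at the two ends of the path.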